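A: The bonds to name stand in this step: `CC/[N:4]=[C:8](\C)[O:7][C:3](=O)c1cccnc1>>CC[N:4]([C:8](C)=[O:7])[C:3](=O)c1cccnc1`. N4-C3 forms and O7-C3 breaks.

B: What carries which group on the left?

A: N4 carries the ethyl group and is double-bonded to C8. C8 carries the methyl group and O7. O7 is joined to C3, and C3 also bears its carbonyl oxygen and the pyridine ring. On the right, N4 is bonded to three carbons: the ethyl carbon, C8 and C3.

B: And what happens at C8?

A: As drawn, C8-O7 rises to a double bond and C8-N4 drops to a single bond. The acyl group has moved from O7 to N4.

B: What do we call the step?

A: The step drawn here, read from left to right, is a Mumm rearrangement.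

B: Where do the structures come from?

A: The saddle point and the minima on both sides were optimised at B3LYP-D3(BJ)/def2-SVP, in the gas phase. Every other level here is a single point on those structures.

B: Then the questions are open. How high is the barrier at each level? How far does each value lie from the one at the geometry's own level? What does the reaction energy come to?

A: For the energies, unless something else is named, barriers are counted from the reactant at its lowest located minimum and given in electronic energy, in the gas phase, at B3LYP-D3(BJ)/def2-SVP. The calculation gives a barrier of 20.3 kcal/mol in electronic energy above the reactant at its lowest located minimum at B3LYP-D3(BJ)/def2-SVP in the gas phase.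

B: And the reaction energy there?

A: The step comes out with a -16.0 kcal/mol reaction energy in electronic energy between the reactant and the product, each at its lowest located minimum at B3LYP-D3(BJ)/def2-SVP in the gas phase.

B: Take M06-2X/6-311+G(d,p) next. What is the barrier on those structures?

A: This single point yields a barrier of 23.9 kcal/mol in electronic energy above the reactant at its lowest located minimum at M06-2X/6-311+G(d,p)//B3LYP-D3(BJ)/def2-SVP in the gas phase. For the whole step it yields a -14.9 kcal/mol reaction energy in electronic energy between the reactant and the product, each at its lowest located minimum at M06-2X/6-311+G(d,p)//B3LYP-D3(BJ)/def2-SVP in the gas phase.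

B: How large is the shift?

A: With B3LYP-D3(BJ)/def2-SVP as the reference, M06-2X/6-311+G(d,p)//B3LYP-D3(BJ)/def2-SVP gives a barrier, counted from the reactant at its lowest located minimum, that is 3.6 kcal/mol higher, in electronic energy in the gas phase.

B: Now another basis set, with M06-2X/def2-TZVP.

A: Here the saddle point stands at a barrier of 24.6 kcal/mol in electronic energy above the reactant at its lowest located minimum at M06-2X/def2-TZVP//B3LYP-D3(BJ)/def2-SVP in the gas phase. The step itself has a -13.4 kcal/mol reaction energy in electronic energy between the reactant and the product, each at its lowest located minimum at M06-2X/def2-TZVP//B3LYP-D3(BJ)/def2-SVP in the gas phase.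

B: And the shift for that one?

A: With B3LYP-D3(BJ)/def2-SVP as the reference, M06-2X/def2-TZVP//B3LYP-D3(BJ)/def2-SVP gives a barrier, counted from the reactant at its lowest located minimum, that is 4.3 kcal/mol higher, in electronic energy in the gas phase.

B: That leaves ωB97X-D/6-311+G(d,p), which shares its basis set with the first single point.

A: On the same structures we find a barrier of 20.8 kcal/mol in electronic energy above the reactant at its lowest located minimum at ωB97X-D/6-311+G(d,p)//B3LYP-D3(BJ)/def2-SVP in the gas phase. For the step there is a -16.4 kcal/mol reaction energy in electronic energy between the reactant and the product, each at its lowest located minimum at ωB97X-D/6-311+G(d,p)//B3LYP-D3(BJ)/def2-SVP in the gas phase.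

B: What is its shift?

A: With B3LYP-D3(BJ)/def2-SVP as the reference, ωB97X-D/6-311+G(d,p)//B3LYP-D3(BJ)/def2-SVP moves the barrier, counted from the reactant at its lowest located minimum, by no more than 0.5 kcal/mol, in electronic energy in the gas phase: the two values count as about the same.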